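The forecaster could see the drawn structures, the bonds that change, and the level and medium that were asked about; it could see no energy, no distance and no bond order of the reaction. The reactant `[CH2:8]=[C:5](CC)[CH2:1][C:4](C)(N)[NH2:7]` carries two amino groups and a methyl group on C4. C4 is joined through the methylene carbon C1 to C5, and C5 bears an ethyl group and the terminal methylene C8. The atoms H7, N7, C4, C1, C5 and C8 can close a ring of six atoms at the transition state. Within that ring N7-H7 breaks, C8-H7 forms and C4-C1 breaks. C4-N7 rises to a double bond, C5-C1 rises to a double bond, and C8-C5 drops to a single bond. The fragments are `[H]/N=C(/C)N` and `C=C(C)CC`.

The forecaster reasoned that the second amino group on C4 would spread the developing double bond over two nitrogens, and that this would stabilise the product-like part of the transition state. It thought the starting diamine to be a weakly bound arrangement of raised energy. The forecaster argued that the ethyl group on C5 should ease the delivery of the hydrogen to C8. From these three points it expected a barrier toward the bottom of the range it thought typical for fragmentations of this type. The forecaster assumed that the hydrogen transfer would run somewhat in front of the carbon-carbon scission. N7-H7 should then be clearly stretched, and C4-C1 should be elongated only in part. The forecaster judged that such a mixture would give a central transition state.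

The geometry of the saddle point comes before any energy. For the migrating hydrogen, the optimised structures show an N7-H7 distance of 1.02 Å at the reactant end of the path and an N7-H7 distance of 1.19 Å at the transition state. On this bond, the forecast of 1.30 Å for N7-H7 was 0.11 Å too long, which counts as a hit. The hydrogen is still some way from its new partner, with a C8-H7 distance of 1.56 Å. The carbon-carbon bond of the ring starts from a C4-C1 distance of 1.57 Å at the reactant end of the path and reaches a C4-C1 distance of 2.46 Å at the transition state. The forecast of 2.10 Å for C4-C1 was 0.36 Å too short.

Distances alone leave open how much bonding remains, and here the charges are IAO charges and the bond orders are of Wiberg's kind, in the IAO basis, at B3LYP-D3(BJ)/def2-SVP. In these terms the bond order of C4-C1 at the transition state, 0.25, is smaller than that of N7-H7, 0.59. Counted as progress, C4-C1 has covered 74% of the way to its product bond order at the transition state, whereas N7-H7 has covered 36% of the way to its product bond order and C8-H7 has covered 32% of the way to its product bond order. The forecast that the hydrogen transfer would run somewhat in front of the carbon-carbon scission therefore does not hold. Over the whole ring, the three forming and breaking bonds have made 47% of their change in bond order on average. Regarding the place of the saddle point on the path, the blind forecast that the transition state would be central holds: the transition state is central.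

The remaining question is the height of the saddle point. For what comes next, energies are given in electronic energy at ωB97M-V/def2-TZVP//B3LYP-D3(BJ)/def2-SVP in the gas phase, unless something else is named, and a barrier is counted from the minimum at the reactant end of the path. The two ends of the path are separated by a 0.6 kcal/mol reaction energy in electronic energy between the minima at the two ends of the path at ωB97M-V/def2-TZVP//B3LYP-D3(BJ)/def2-SVP in the gas phase. The climb depends on the functional: the geometry level itself yields a barrier of 34.3 kcal/mol in electronic energy above the minimum at the reactant end of the path at B3LYP-D3(BJ)/def2-SVP in the gas phase. A second functional returns a barrier of 43.3 kcal/mol in electronic energy above the minimum at the reactant end of the path at M06-2X/def2-TZVP//B3LYP-D3(BJ)/def2-SVP in the gas phase. The reference calculation arrives at a barrier of 44.6 kcal/mol in electronic energy above the minimum at the reactant end of the path at ωB97M-V/def2-TZVP//B3LYP-D3(BJ)/def2-SVP in the gas phase. Against this value, the blind forecast of 36.0 kcal/mol for the barrier in electronic energy above the minimum at the reactant end of the path at ωB97M-V/def2-TZVP//B3LYP-D3(BJ)/def2-SVP in the gas phase was 8.6 kcal/mol too low.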